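Which bonds have to be made and broken between the named atoms of `Clc1cccc([C:5](c2cccc(Cl)c2)=[O+:8][O-:3])c1.[OH2:4]>>Clc1cccc([C:5](c2cccc(Cl)c2)([O:8][OH:3])[OH:4])c1`?

The step drawn here, read from left to right, is an addition of the O-H bond of a single water or alcohol molecule across a carbonyl oxide, computed in the gas phase.

C5-O4 and O3-H4 are the two new bonds, and O4-H4 is the one bond that breaks. H4 is bonded to O4 on the reactant side and to O3 on the product side.

What are the two molecules on the reactant side? One is the carbonyl oxide `[O-:3][O+:8]=[C:5](c1cccc(Cl)c1)c1cccc(Cl)c1`, a chain of three atoms, C5, O8 and O3, in which O8 carries a formal positive charge and the terminal O3 a formal negative charge. The other is water, `[OH2:4]`, in which O4 bears H4 and one further hydrogen.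

What stands on the product side? A single molecule, `[OH:3][O:8][C:5]([OH:4])(c1cccc(Cl)c1)c1cccc(Cl)c1`. Its C5 holds a hydroxy group through O4 and a hydroperoxy group whose chain runs from C5 through O8 and O3 to H4. O8 and O3 are both neutral on this side.

What becomes of the link between C5 and O8? C5-O8 is drawn double in the carbonyl oxide and drops to a single bond in the product. C5 has three bonded neighbours on the reactant side and four on the product side.

What else sits at the reacting carbon? Two rings, each a benzene ring with a chlorine atom meta to C5.

A single level serves throughout, B3LYP-D3(BJ)/def2-SVP in the gas phase, for geometries and harmonic frequencies too; throughout this class two molecules become one; both reaction energies are differences between the separate, relaxed molecules of the two sides, product side less reactant side; each species counts as an ideal gas at 1 atm, 298.15 K.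

This step's reaction energy: -41.6 kcal/mol in electronic energy, -28.1 kcal/mol in free energy; the correction is +13.5 kcal/mol.

+10.9 kcal/mol is the entropy term by itself: two freely moving molecules have become one, which trades translation and rotation for vibration; the remaining +2.6 kcal/mol of the correction comes from zero-point energy and thermal enthalpy.

Leaving the class aside and counting all 22,021 computed steps in which two molecules become one, none larger than 28 non-hydrogen atoms, around a median of +18.1 kcal/mol, four in five of the corrections lie from +16.1 kcal/mol to +19.7 kcal/mol; so a step of no known class is estimated by its electronic reaction energy plus 18.1 kcal/mol, with 2.0 kcal/mol as the margin. The margin is too narrow for some kinds of joining, though, whose correction is only about 15 kcal/mol.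

In this one class 95 steps are counted: median correction +15.4 kcal/mol, four fifths of them between +13.6 kcal/mol and +16.6 kcal/mol; the step told here stands under that range.

On a further step of the class the estimate of the reaction energy in free energy is its electronic reaction energy plus 15.4 kcal/mol, give or take 1.8 kcal/mol (how far that range reaches from its median); what the margin covers is the correction's spread, not the error of a reaction energy.

On this step, by the count of molecules alone, -41.6 kcal/mol plus 18.1 kcal/mol gives -23.5 kcal/mol, 4.6 kcal/mol from the computed -28.1 kcal/mol: outside the count's margin of 2.0 kcal/mol.

With the class's median instead, -41.6 kcal/mol plus 15.4 kcal/mol makes -26.2 kcal/mol, 1.9 kcal/mol away from the computed -28.1 kcal/mol, outside the class's margin of 1.8 kcal/mol; here the class's rule comes nearer.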